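A: Read the ring of `C[C:5]1=[C:7](O)[C:4](=O)[CH:9]=C1` as drawn. It is a five-membered carbon ring. C5 bears a methyl group and is double-bonded to C7, which bears a hydroxyl group. C7 is bonded to the carbonyl carbon C4, and C4 is bonded to C9, a ring carbon that carries one hydrogen and is double-bonded to the remaining ring carbon.

B: And that remaining carbon is bonded to C5. What does the product look like?

A: It is `C[C:5]1([C:7](O)=[C:4]=O)C=[CH:9]1`. C5 now sits in a three-membered ring with C9 and the unlabelled carbon, keeps its methyl group, and carries a side chain made of C7 and C4.

B: Then name the bonds.

A: C5-C9 forms. C4-C9 breaks. C7-C5 drops to a single bond, and C7-C4 rises to a double bond, which leaves C4 doubly bonded on both sides, to C7 and to its oxygen.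

B: The atoms involved are C5, C7, C4 and C9. What do they make at the saddle point?

A: The reacting atoms form a ring of four atoms there. The saddle point and the minima on both sides of it were optimised at B3LYP-D3(BJ)/def2-SVP in the gas phase; each other level is a single point on those geometries.

B: Then two questions stay open. How high is the barrier of this ring contraction? And how much does that number move when the level changes while the geometries stay?

A: The convention comes ahead of any number: energies are given in electronic energy at B3LYP-D3(BJ)/def2-SVP in the gas phase, unless something else is named, and a barrier is counted from the minimum at the reactant end of the path.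

B: Give me the shifts, one level at a time, beginning with the level that keeps the basis set.

A: Set against B3LYP-D3(BJ)/def2-SVP, B3LYP/def2-SVP//B3LYP-D3(BJ)/def2-SVP moves the barrier, counted from the minimum at the reactant end of the path, by 0.2 kcal/mol, which counts as about the same, both in electronic energy in the gas phase.

B: Now the two levels with the other basis set.

A: Set against B3LYP-D3(BJ)/def2-SVP, M06-2X/def2-TZVP//B3LYP-D3(BJ)/def2-SVP lowers the barrier, counted from the minimum at the reactant end of the path, by 2.0 kcal/mol, both in electronic energy in the gas phase.

B: And the remaining one?

A: Set against B3LYP-D3(BJ)/def2-SVP, ωB97M-V/def2-TZVP//B3LYP-D3(BJ)/def2-SVP moves the barrier, counted from the minimum at the reactant end of the path, by 0.8 kcal/mol, which counts as about the same, both in electronic energy in the gas phase.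

B: Those are differences. What are the barriers themselves, in the same order of levels?

A: For this saddle point, on the geometries optimised at B3LYP-D3(BJ)/def2-SVP, the saddle point's and those of the minima on both sides, the barrier in electronic energy above the minimum at the reactant end of the path in the gas phase comes to 91.0 kcal/mol at B3LYP-D3(BJ)/def2-SVP, 90.8 kcal/mol at B3LYP/def2-SVP, 89.0 kcal/mol at M06-2X/def2-TZVP and 90.2 kcal/mol at ωB97M-V/def2-TZVP.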